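Question: what does "the barrier" mean for the addition of `[O-:4][N+:8]#[C:3]C(F)(F)F` to `C[C:6](C)=[CH:5]Cl`, and how high is it in each sense?

Read the structures as drawn. In the nitrile oxide, C3 carries a trifluoromethyl group and is joined through N8 to the formally negative O4. In the alkene, C6 carries two methyl groups and C5 carries a chlorine and a hydrogen. The new bonds C3-C5 and O4-C6 form, C5-C6 drops to a single bond, C3-N8 drops to a double bond, and the product `CC1(C)ON=C(C(F)(F)F)[C@H]1Cl` holds a ring of five atoms.

The forecaster reasoned that the trifluoromethyl group would make the dipole a good acceptor toward an alkene enriched by its methyl groups. It reasoned that this pairing should keep the barrier low. The forecaster thought that the quaternary centre arising at C6 and the chlorine next to C3 would cost something in return. For the reaction energy, one would expect a large release from trading pi bonds for two sigma bonds. The forecaster expected the lost alkene substitution to trim that release.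

For the convention, energies are given in electronic energy at ωB97M-V/def2-TZVP//B3LYP-D3(BJ)/def2-SVP in the gas phase, unless something else is named, and a barrier is counted from the separated molecules. The saddle point then stands at a barrier in electronic energy above the separated molecules at ωB97M-V/def2-TZVP//B3LYP-D3(BJ)/def2-SVP in the gas phase that comes to 13.2 kcal/mol. On this quantity, the blind forecast of 13.0 kcal/mol for the barrier in electronic energy above the separated molecules at ωB97M-V/def2-TZVP//B3LYP-D3(BJ)/def2-SVP in the gas phase came out 0.2 kcal/mol too low, which counts as a hit. The blind forecast of -47.0 kcal/mol for the reaction energy in electronic energy between the separate, relaxed molecules of the two sides at ωB97M-V/def2-TZVP//B3LYP-D3(BJ)/def2-SVP in the gas phase came out 8.8 kcal/mol too high.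

Now the kind of energy. Zero-point energy is the vibrational energy that a molecule keeps even in its lowest vibrational state. Going from electronic energy to electronic energy with zero-point energy at B3LYP-D3(BJ)/def2-SVP in the gas phase moves the barrier, counted from the separated molecules, by 0.4 kcal/mol, which counts as about the same. Going from electronic energy to enthalpy at B3LYP-D3(BJ)/def2-SVP in the gas phase moves the barrier, counted from the separated molecules, by 0.1 kcal/mol, which counts as about the same. The free energy comes next: going from electronic energy to free energy (harmonic, 1 atm) at B3LYP-D3(BJ)/def2-SVP in the gas phase raises the barrier, counted from the separated molecules, by 14.1 kcal/mol. With the other treatment of the low modes, the calculation gives a barrier in free energy (low modes after Grimme, 1 atm) above the separated molecules at ωB97M-V/def2-TZVP//B3LYP-D3(BJ)/def2-SVP in the gas phase that comes to 27.5 kcal/mol. At the other standard state one finds a barrier in free energy (low modes after Grimme, 1 M) above the separated molecules at ωB97M-V/def2-TZVP//B3LYP-D3(BJ)/def2-SVP in the gas phase that comes to 25.6 kcal/mol.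

Now the level of theory: with the saddle point and the minima on both sides kept as optimised at B3LYP-D3(BJ)/def2-SVP, the barrier in electronic energy above the separated molecules in the gas phase comes to 8.0 kcal/mol at B3LYP-D3(BJ)/def2-SVP, 7.0 kcal/mol at B3LYP-D3(BJ)/6-31G(d), 11.5 kcal/mol at B3LYP-D3(BJ)/def2-TZVP, 12.0 kcal/mol at PBE0-D3(BJ)/def2-TZVP and 13.2 kcal/mol at ωB97M-V/def2-TZVP. Against the geometry's own level, set against B3LYP-D3(BJ)/def2-SVP, B3LYP-D3(BJ)/def2-TZVP//B3LYP-D3(BJ)/def2-SVP raises the barrier, counted from the separated molecules, by 3.5 kcal/mol, both in electronic energy in the gas phase. Likewise, set against B3LYP-D3(BJ)/def2-SVP, PBE0-D3(BJ)/def2-TZVP//B3LYP-D3(BJ)/def2-SVP raises the barrier, counted from the separated molecules, by 4.0 kcal/mol, both in electronic energy in the gas phase.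

The media close the answer. Going from the gas phase to the SMD (solvation model based on density) continuum model of acetonitrile at B3LYP-D3(BJ)/def2-SVP, in electronic energy, moves the barrier, counted from the separated molecules, by 0.8 kcal/mol, which counts as about the same. Going from the gas phase to the SMD (solvation model based on density) continuum model of toluene at B3LYP-D3(BJ)/def2-SVP, in electronic energy, raises the barrier, counted from the separated molecules, by 1.1 kcal/mol.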